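Exam question: follow the step drawn below from its reactant end to its product end, naming the bonds that change and stating where the transition state lies and how high the barrier stands.

At the reactant end of the path stand two molecules, the nitrile ylide `C#[N+][CH2-]` and the alkyne `C#COCC`, and the whole change is written `[CH:8]#[N+:6][CH2-:4].CCO[C:1]#[CH:3]>>CCO[C:1]1=[CH:3][CH2:4][N:6]=[CH:8]1`. As drawn, from left to right, this step is a 1,3-dipolar cycloaddition of a nitrile ylide to an alkyne.

In the ylide, N6 carries the formal positive charge and C4, a methylene end, carries the formal negative charge, while C8 bears one hydrogen and is triply bonded to N6. In the alkyne, C1 carries the ethoxy group through its oxygen, C3 carries one hydrogen, and C1-C3 is the triple bond. The ylide thus presents C8 and C4 at its two ends, with N6 between them, and the alkyne presents C1 and C3. On the right of the arrow C8 is bound to C1 and C4 to C3, so C8-C1 forms and C4-C3 forms: two new bonds, each linking one partner to the other. The product holds a five-membered ring and has no formal charges. Read round the ring, the atoms run C1, C3, C4, N6, C8. In the drawing, C1-C3 is triple on the left and double on the right. N6 and C8, triply bonded on the left, are doubly bonded on the right. The ethoxy group stays on C1 on both sides of the arrow.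

What the drawing leaves open is where on the path the transition state lies and how high it stands. For the numbers that come next, here the level is B3LYP-D3(BJ)/def2-SVP in the gas phase, energies are told in electronic energy and a barrier is measured from the complex of the two partners, save where something else is named. The bond orders are of Wiberg's kind, in the IAO basis.

The atoms to look at are C8 and C1, and C4 and C3. In the calculation, 3% of the way along the stretch of the path in which the bonds change, the electronic energy at B3LYP-D3(BJ)/def2-SVP in the gas phase lies 9.3 kcal/mol above the complex of the two partners; C8-C1 measures 2.61 Å (bond order 0.07), C4-C3 measures 2.85 Å (0.05). The path has a single stage.

Where does the transition state lie? The transition state is reached at 25% of the stretch of the path in which the bonds change. The two forming bonds have made 19% of their change in bond order at the transition state, on average: by that measure (under 40% early, over 60% late) it is early; where it lies on the way, in per cent of the stretch, is another measure.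

How high does the transition state stand? The calculation gives a 12.0 kcal/mol barrier at B3LYP-D3(BJ)/def2-SVP in the gas phase, in electronic energy, above the complex of the two partners. Beside it stands a 12.3 kcal/mol barrier at ωB97M-V/def2-TZVP//B3LYP-D3(BJ)/def2-SVP in the gas phase, in electronic energy, above the complex of the two partners.

Then the ring closes through C8-C1 and C4-C3, and these are the bonds to look at once more. 99% of the way along the stretch of the path in which the bonds change, the electronic energy at B3LYP-D3(BJ)/def2-SVP in the gas phase lies 76.9 kcal/mol below the complex of the two partners; C8-C1 measures 1.51 Å (bond order 1.03), C4-C3 measures 1.73 Å (0.95). The path goes on beyond the point at 99% of that stretch: the energy there is still 17.9 kcal/mol above the minimum at the product end of the path. For the step as drawn, the calculation gives a -94.8 kcal/mol reaction energy at B3LYP-D3(BJ)/def2-SVP in the gas phase, in electronic energy, between the minima at the two ends of the path.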